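The ring of reacting atoms at the saddle point has five members, and the reaction as drawn names them: `[N-:7]=[N+:1]=[O:4].CNC(=O)[CH:2]=[CH2:6]>>CNC(=O)[C@@H:2]1[N:7]=[N:1][O:4][CH2:6]1`. As drawn, from left to right, this step is a 1,3-dipolar cycloaddition of nitrous oxide to an alkene.

Which atoms do what? O4, N1 and N7 make up the nitrous oxide chain, with N1 in the middle. C2 and C6 are the alkene carbons, and C2 carries the amide group. Two bonds form: O4-C6 and N7-C2. O4-N1 drops to a single bond, and C6-C2 drops to a single bond.

Where do the structures come from? The saddle point and the minima on both sides were optimised at B3LYP-D3(BJ)/def2-SVP, and each other level here is a single point on those structures. Two questions are open: how high is the barrier at each level, and how far does each barrier lie from the one at the level of the optimisation?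

What does the level of the optimisation give? Here, energies are given in electronic energy at B3LYP-D3(BJ)/def2-SVP in the gas phase and a barrier is counted from the separated molecules, unless something else is named. The saddle point of this step carries a 22.3 kcal/mol barrier in electronic energy above the separated molecules at B3LYP-D3(BJ)/def2-SVP in the gas phase.

What do the five other levels give for this saddle point? The first of the five yields a 27.0 kcal/mol barrier in electronic energy above the separated molecules at B3LYP/def2-SVP//B3LYP-D3(BJ)/def2-SVP in the gas phase. The second yields a 24.7 kcal/mol barrier in electronic energy above the separated molecules at PBE0-D3(BJ)/def2-TZVP//B3LYP-D3(BJ)/def2-SVP in the gas phase. The third yields a 27.2 kcal/mol barrier in electronic energy above the separated molecules at ωB97M-V/def2-TZVP//B3LYP-D3(BJ)/def2-SVP in the gas phase. Then comes a 26.7 kcal/mol barrier in electronic energy above the separated molecules at M06-2X/6-311+G(d,p)//B3LYP-D3(BJ)/def2-SVP in the gas phase. The fifth yields a 27.4 kcal/mol barrier in electronic energy above the separated molecules at ωB97X-D/6-311+G(d,p)//B3LYP-D3(BJ)/def2-SVP in the gas phase.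

And the energy between the two sides of the reaction? The optimised minima come with a reaction energy that comes to -8.3 kcal/mol in electronic energy between the separate, relaxed molecules of the two sides at B3LYP-D3(BJ)/def2-SVP in the gas phase. The single points, in the order used for the barriers, give a reaction energy that comes to -4.3 kcal/mol in electronic energy between the separate, relaxed molecules of the two sides at B3LYP/def2-SVP//B3LYP-D3(BJ)/def2-SVP in the gas phase and a reaction energy that comes to -11.6 kcal/mol in electronic energy between the separate, relaxed molecules of the two sides at PBE0-D3(BJ)/def2-TZVP//B3LYP-D3(BJ)/def2-SVP in the gas phase. Next stand a reaction energy that comes to -12.0 kcal/mol in electronic energy between the separate, relaxed molecules of the two sides at ωB97M-V/def2-TZVP//B3LYP-D3(BJ)/def2-SVP in the gas phase and a reaction energy that comes to -13.3 kcal/mol in electronic energy between the separate, relaxed molecules of the two sides at M06-2X/6-311+G(d,p)//B3LYP-D3(BJ)/def2-SVP in the gas phase. The fifth level yields a reaction energy that comes to -10.7 kcal/mol in electronic energy between the separate, relaxed molecules of the two sides at ωB97X-D/6-311+G(d,p)//B3LYP-D3(BJ)/def2-SVP in the gas phase.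

How far, then, does each barrier lie from the one at the level of the optimisation? Taking the five in the order used above, in electronic energy in the gas phase, the change from B3LYP-D3(BJ)/def2-SVP to B3LYP/def2-SVP//B3LYP-D3(BJ)/def2-SVP raises the barrier, counted from the separated molecules, by 4.7 kcal/mol. Next, in electronic energy in the gas phase, the change from B3LYP-D3(BJ)/def2-SVP to PBE0-D3(BJ)/def2-TZVP//B3LYP-D3(BJ)/def2-SVP raises the barrier, counted from the separated molecules, by 2.4 kcal/mol. Third in line, in electronic energy in the gas phase, the change from B3LYP-D3(BJ)/def2-SVP to ωB97M-V/def2-TZVP//B3LYP-D3(BJ)/def2-SVP raises the barrier, counted from the separated molecules, by 4.9 kcal/mol. Then, in electronic energy in the gas phase, the change from B3LYP-D3(BJ)/def2-SVP to M06-2X/6-311+G(d,p)//B3LYP-D3(BJ)/def2-SVP raises the barrier, counted from the separated molecules, by 4.4 kcal/mol. Finally, in electronic energy in the gas phase, the change from B3LYP-D3(BJ)/def2-SVP to ωB97X-D/6-311+G(d,p)//B3LYP-D3(BJ)/def2-SVP raises the barrier, counted from the separated molecules, by 5.1 kcal/mol.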